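Groups first, straight off the drawing: `CC(=O)[N-:9]/[N+:3](C)=[N:2]/C.FC(F)(F)[C:1]#[CH:5]>>CC(=O)[N:9]1[N:3](C)[N:2](C)[CH:5]=[C:1]1C(F)(F)F`. As drawn, from left to right, this step is a 1,3-dipolar cycloaddition of an azimine to an alkyne.

The azimine `C/[N:2]=[N+:3](\C)[N-:9]C(C)=O` is an open chain of three nitrogens, N9, N3 and N2, and each of them carries one substituent. N9, at one end, carries an acetyl group, attached through the carbonyl carbon, and holds the formal negative charge. N3, in the middle, carries a methyl group and holds the formal positive charge. N2, at the other end, carries the second methyl group and is drawn with a double bond to N3, while N3-N9 is drawn as a single bond. In the alkyne `[CH:5]#[C:1]C(F)(F)F`, C1 and C5 are joined by the triple bond. C1 carries the trifluoromethyl group, and C5 is the terminal carbon, with one hydrogen on it. So the two ends of the nitrogen chain differ, and so do the two alkyne carbons.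

The drawing pairs them one way: N2, with its methyl group, pairs with C5, the carbon bearing hydrogen, and N9, with its acetyl group, pairs with C1, the carbon bearing the trifluoromethyl group. Two bonds form, N2-C5 and N9-C1. In the same step N2-N3 drops to a single bond and C5-C1 drops to a double bond. N3-N9 is a single line in both drawings. What is new in the product `CC(=O)N1C(C(F)(F)F)=CN(C)N1C` is a five-membered ring, neutral as drawn, and each of its three nitrogens now bears three single bonds.

Both barriers are electronic energies in the gas phase, counted from the separated molecules, on geometries from B3LYP-D3(BJ)/def2-SVP. This step's barrier reads 3.4 kcal/mol at B3LYP-D3(BJ)/def2-SVP and 9.6 kcal/mol at ωB97M-V/def2-TZVP, a move by +6.2 kcal/mol. Its class, 255 steps computed alike, has a median of +6.0 kcal/mol for that change, with eight of ten from +3.8 kcal/mol to +7.3 kcal/mol: this step lies inside that span. For a next step of this class computed alike: add the class's median to the barrier at B3LYP-D3(BJ)/def2-SVP and allow for 2.2 kcal/mol: so near the sum came to the barrier at ωB97M-V/def2-TZVP in eight of ten or more of these steps. This step's own sum, 9.4 kcal/mol, misses its barrier at ωB97M-V/def2-TZVP by 0.2 kcal/mol: within the allowance.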